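Question: which bonds change in the step `C[S@H+:8][Si-:6](C1CCC1)C1CCC1>>C[S:8][SiH:6](C1CCC1)C1CCC1`, and what does the calculation give for its barrier?

Si6-H8 has to be made and S8-H8 has to be broken. As drawn, from left to right, this step is a shift of a hydrogen from sulfur to silicon in the Lewis adduct of a silylene with a single thiol molecule, the second half of the insertion into the S-H bond, computed in the gas phase.

The reactant `C[SH+:8][Si-:6](C1CCC1)C1CCC1` is drawn with separated formal charges. S8 has a formal positive charge and three bonds, to the methyl carbon, to H8 and to Si6; with three different groups, it has a defined configuration in the labelled drawing. Si6 has a formal negative charge and also three bonds, to S8 and to two cyclobutyl groups, each a four-membered carbon ring joined through one ring atom. In the product `C[S:8][SiH:6](C1CCC1)C1CCC1` both formal charges are gone. S8 has two bonds there, to the methyl carbon and to Si6, and Si6 has four, to S8, to the former H8 and to the two cyclobutyl groups.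

The zero of every barrier is the reactant at its lowest located minimum; the barriers told here are electronic energies, all at B3LYP-D3(BJ)/def2-SVP; every structure stays as optimised in the gas phase; a solvent model changes the energy alone. This step has a barrier of 11.2 kcal/mol in the gas phase and one of 13.0 kcal/mol in a conductor-like polarizable continuum model of toluene, a shift of +1.8 kcal/mol with the change of medium. Among the steps counted for the class, 141 in all, this change of medium moves the barrier by +2.0 kcal/mol in the median; +1.5 kcal/mol to +2.4 kcal/mol covers eight of ten steps; this step belongs to those counted and lies within that span. When a further step of the class is taken up, to get the barrier in the conductor-like model of toluene, add 2.0 kcal/mol to the one in the gas phase, the margin being 0.5 kcal/mol, the span's greatest distance from the median; such a margin leaves the continuum model's own error aside. Worked through for this step, 11.2 kcal/mol plus 2.0 kcal/mol equals 13.2 kcal/mol, while the conductor-like model of toluene gives 13.0 kcal/mol, a distance of 0.2 kcal/mol, inside the margin; the barrier in the gas phase, left as it is, lies 1.8 kcal/mol from the value computed in the conductor-like model of toluene.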